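Notes to self on the loss of dihydrogen from the bicyclic alcohol `[OH:4][C@H:1]1CN2C[C@@H]12`. What the forecaster could see: the drawn structures of the alcohol and of the two products, `O=C1CN2C[C@@H]12` and `[H][H]`, the list of bonds that change, and the method that was going to be used. What it could not see: any energy, any distance, any bond order from the calculation.

Reading the structures. C1 carries H1 and the hydroxyl oxygen O4, and O4 carries H4. C1 is a ring carbon of a four-membered ring that shares an edge with a three-membered ring holding the nitrogen. In this step C1-H1 breaks, O4-H4 breaks and H4-H1 forms, while O4-C1 rises to a double bond. The four reacting atoms close a ring of four atoms at the transition state.

Now the forecast, kept short. The forecaster reasoned that a four-centre loss of dihydrogen should be difficult, since the two hydrogens would have to leave from neighbouring atoms through a tight four-membered arrangement. It thought that the products would offer no driving force to bring the saddle down. It also expected the new carbonyl carbon in the small ring to push the barrier up somewhat compared with an open-chain alcohol, and it thought that the nitrogen lone pair would give little help. For the geometry, the forecaster judged that pulling H1 off carbon should be the harder part, so it expected C1-H1 to be stretched considerably and O4-H4 to be stretched somewhat less. As for the look of the saddle, the forecaster argued that bond breaking would be advanced while the energy balance would be close to even, so it expected a central transition state.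

Next, the result of the calculation, geometry before energy. The starting point has C1-H1 measuring 1.11 Å at the reactant end of the path and O4-H4 measuring 0.97 Å. At the saddle the calculation gives 1.02 Å for H4-H1 and 1.49 Å for C1-H1 and 1.36 Å for O4-H4 at the transition state, and the new bond ends as H4-H1 measuring 0.76 Å at the product end of the path. A word on definitions: by bond order is meant the Wiberg bond order in the IAO basis, by charge the IAO charge, at B3LYP-D3(BJ)/def2-SVP. With that, C1-H1 has covered 60% of the way to its product bond order at the transition state, and O4-H4 has covered 77% of the way to its product bond order. For the new bond, H4-H1 has covered 27% of the way to its product bond order. Averaged, the three forming and breaking bonds have made 55% of their change in bond order on average, and the calculation gives a synchronicity of 0.74 at the transition state. The carbonyl bond is on its way too, with an O4-C1 bond order of 1.20 at the transition state. The charges say what kind of hydrogen each one is: the calculation gives H1 with a charge of -0.07 e and H4 with a charge of 0.36 e. On the shape of the path, the path has a single stage.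

Energies need a convention: what follows is electronic energy at ωB97M-V/def2-TZVP on geometries from B3LYP-D3(BJ)/def2-SVP in the gas phase wherever nothing else is named, with each barrier counted from the minimum at the reactant end of the path. The calculation gives a barrier of 89.9 kcal/mol in electronic energy above the minimum at the reactant end of the path at ωB97M-V/def2-TZVP//B3LYP-D3(BJ)/def2-SVP in the gas phase. Across the step it gives a reaction energy of 18.6 kcal/mol in electronic energy between the minima at the two ends of the path at ωB97M-V/def2-TZVP//B3LYP-D3(BJ)/def2-SVP in the gas phase. In electronic energy at this level, the step is more uphill than the nearly even balance that the forecaster expected.

Verdicts, item by item. On the barrier: the blind forecast of 80.0 kcal/mol for the barrier in electronic energy above the minimum at the reactant end of the path at ωB97M-V/def2-TZVP//B3LYP-D3(BJ)/def2-SVP in the gas phase came out 9.9 kcal/mol too low. On the bond from carbon to hydrogen: the blind forecast of 1.50 Å for C1-H1 at the transition state came out 0.01 Å too long, which counts as a hit. On the bond from oxygen to hydrogen: the forecast of 1.30 Å for O4-H4 came out 0.06 Å too short, which counts as a hit. On the position of the saddle: the blind forecast that the transition state would be central holds: this is a central transition state.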